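Bonds to make and break, reading off `C[Se@:6](=[O:9])[C:2](C)(C)[CH2:1]c1c(F)c(F)c(F)c(F)c1F>>C[Se:6][OH:9].C[C:2](C)=[CH:1]c1c(F)c(F)c(F)c(F)c1F`: H1-O9 forms, while H1-C1 and C2-Se6 break. As drawn, from left to right, this step is a selenoxide syn elimination.

The left side is one molecule, `C[Se@:6](=[O:9])[C:2](C)(C)[CH2:1]c1c(F)c(F)c(F)c(F)c1F`. Se6 carries a methyl group, the oxygen O9 through a drawn double bond, and the carbon C2, and the drawing gives Se6 a defined configuration. C2 bears no hydrogen: its neighbours are two methyl groups, Se6 and C1. C1 is a methylene carbon, holding H1, a second hydrogen, and a benzene ring whose other five carbons each carry a fluorine. Note to self: the chain runs Se6, C2, C1, with H1 on the carbon next to the one bonded to selenium, and the oxygen that takes H1 sits on selenium.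

The right side is two separate molecules. One is `C[Se:6][OH:9]`, where O9 bears the former H1 as a hydroxyl group and the selenium-oxygen bond is drawn single, with Se6 now holding two bonds and its drawn configuration gone. The other is the alkene `C[C:2](C)=[CH:1]c1c(F)c(F)c(F)c(F)c1F`. C1-C2 rises to a double bond. C1 ends with one hydrogen on it, and the fluorinated ring stands directly on that alkene carbon. Each side is drawn neutral, with no formal charge on any atom.

Geometries, harmonic frequencies and energies are all computed at B3LYP-D3(BJ)/def2-SVP in the gas phase; the class is one in which one molecule becomes two; a reaction energy here is the product side's energy less the reactant side's, taken between the separate, relaxed molecules of the two sides. The electronic reaction energy of this step, 1.3 kcal/mol, becomes -0.9 kcal/mol with zero-point energy: the correction amounts to -2.2 kcal/mol. The correction is a change in zero-point energy, the energy that every vibration keeps even at absolute zero: one molecule ends as two, so some vibrations have turned into free motion, and the product side holds less zero-point energy. Over all 8,144 computed steps in which one molecule becomes two, whatever their class, none larger than 24 non-hydrogen atoms, the correction has a median of -3.8 kcal/mol, and four in five lie between -5.0 kcal/mol and -2.4 kcal/mol; without a class to go by, the estimate is the electronic reaction energy less 3.8 kcal/mol, give or take 1.4 kcal/mol. Counting this class alone, 106 steps give a median correction of -2.3 kcal/mol, four in five between -2.7 kcal/mol and -1.9 kcal/mol; this step lies inside that range. To estimate the reaction energy with zero-point energy of a further step of this class, take 2.3 kcal/mol off its electronic reaction energy and allow 0.4 kcal/mol (how far that range reaches from its median); such a margin covers the correction alone and says nothing of how accurate either reaction energy is. This step by the coarser rule: -2.5 kcal/mol, against -0.9 kcal/mol from the calculation, a gap of 1.6 kcal/mol, outside that rule's margin of 1.4 kcal/mol. The class's rule on this step: 1.3 kcal/mol less 2.3 kcal/mol gives -1.0 kcal/mol, 0.1 kcal/mol from the computed -0.9 kcal/mol, inside the class's margin of 0.4 kcal/mol; the nearer estimate is the class's.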